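How high is the barrier for this step, and how far does that number differ from one level of theory to the next?

Let us begin with the bonds to watch, in `CC(=O)c1ccc([N:6]([SiH3:7])[C:1](C)=[O:9])cc1>>CC(=O)c1ccc(/[N:6]=[C:1](\C)[O:9][SiH3:7])cc1`. Si7-N6 breaks and Si7-O9 forms. Now read the two sides atom by atom. On the left, N6 carries three groups: the benzene ring, the silyl group and the carbon C1. C1 bears a methyl group and is double-bonded to O9. N6 and O9 are both joined to C1, so the silicon passes between two atoms that share a neighbour. On the right, the silyl group stands on O9, C1 still bears its methyl group, and N6 still holds the ring. N6-C1 rises to a double bond and C1-O9 drops to a single bond. The acetyl group at the opposite end of the ring is the same in both structures. The step drawn here, read from left to right, is a 1,3-shift of a silyl group from nitrogen to oxygen.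

The saddle point and the minima on both sides were optimised at B3LYP-D3(BJ)/def2-SVP, the geometry's own level. Every other level here is a single point on those structures. That leaves three questions open. How high is the saddle point above the reactant at each level? What separates the two sides in energy? How far does each single point stand from the geometry's own level?

For all that comes now, energies are given in electronic energy at B3LYP-D3(BJ)/def2-SVP in the gas phase, unless something else is named, and a barrier is counted from the reactant at its lowest located minimum. The saddle point carries a barrier of 11.6 kcal/mol in electronic energy above the reactant at its lowest located minimum at B3LYP-D3(BJ)/def2-SVP in the gas phase. The first single point brings a barrier of 9.4 kcal/mol in electronic energy above the reactant at its lowest located minimum at B3LYP/6-31G(d)//B3LYP-D3(BJ)/def2-SVP in the gas phase. Next comes a barrier of 11.0 kcal/mol in electronic energy above the reactant at its lowest located minimum at B3LYP-D3(BJ)/def2-TZVP//B3LYP-D3(BJ)/def2-SVP in the gas phase. The third single point gives a barrier of 13.3 kcal/mol in electronic energy above the reactant at its lowest located minimum at M06-2X/6-311+G(d,p)//B3LYP-D3(BJ)/def2-SVP in the gas phase.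

Now the two ends of the step, with the saddle point left aside. The calculation starts from a reaction energy in electronic energy between the separate, relaxed molecules of the two sides at B3LYP-D3(BJ)/def2-SVP in the gas phase that comes to 1.7 kcal/mol. The first single point brings a reaction energy in electronic energy between the separate, relaxed molecules of the two sides at B3LYP/6-31G(d)//B3LYP-D3(BJ)/def2-SVP in the gas phase that comes to -1.2 kcal/mol. Next comes a reaction energy in electronic energy between the separate, relaxed molecules of the two sides at B3LYP-D3(BJ)/def2-TZVP//B3LYP-D3(BJ)/def2-SVP in the gas phase that comes to 0.1 kcal/mol. The third single point gives a reaction energy in electronic energy between the separate, relaxed molecules of the two sides at M06-2X/6-311+G(d,p)//B3LYP-D3(BJ)/def2-SVP in the gas phase that comes to 1.4 kcal/mol.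

That brings us back to your second question, taken in the same order of levels and for the barrier alone. For the first single point, in electronic energy in the gas phase, the change from B3LYP-D3(BJ)/def2-SVP to B3LYP/6-31G(d)//B3LYP-D3(BJ)/def2-SVP lowers the barrier, counted from the reactant at its lowest located minimum, by 2.2 kcal/mol. For the second, in electronic energy in the gas phase, the change from B3LYP-D3(BJ)/def2-SVP to B3LYP-D3(BJ)/def2-TZVP//B3LYP-D3(BJ)/def2-SVP moves the barrier, counted from the reactant at its lowest located minimum, by 0.6 kcal/mol, which counts as about the same. And for the third, in electronic energy in the gas phase, the change from B3LYP-D3(BJ)/def2-SVP to M06-2X/6-311+G(d,p)//B3LYP-D3(BJ)/def2-SVP raises the barrier, counted from the reactant at its lowest located minimum, by 1.7 kcal/mol.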